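In the reactant of `O=[C:3]1[CH:9]=[CH:6][C@@:5]1(F)c1ccoc1>>O=[C:3]=[CH:9]/[CH:6]=[C:5](/F)c1ccoc1`, C5 carries a fluorine atom and a furan ring bonded through its beta carbon, and the neighbouring ring atom C3 carries the carbonyl oxygen. The step drawn here, read from left to right, is an electrocyclic ring opening of a cyclobutenone to a vinylketene. The reactant, `O=[C:3]1[CH:9]=[CH:6][C@@:5]1(F)c1ccoc1`, has a four-membered ring of C3, C9, C6 and C5. Within that ring, C3 is the carbonyl carbon, C9 and C6 each bear one hydrogen and share the double bond, and C5 is a stereocentre bonded to the fluorine, the furan ring, C3 and C6. The product, `O=[C:3]=[CH:9]/[CH:6]=[C:5](/F)c1ccoc1`, is an open chain with the ketene unit at one end, where C3 has two double bonds, one to oxygen and one to C9. The ring opens as C3-C5 breaks. The product side has no bond between atoms that are unbonded in the reactant. C3-C9 rises to a double bond, C6-C5 rises to a double bond, and C9-C6 drops to a single bond. C5 becomes an alkene carbon bearing the fluorine and the furan ring, and it is no longer a stereocentre. Across C6-C5, the product is drawn with the fluorine trans to C9. All energies are electronic energies in the gas phase; the two levels differ in how the energy is computed, not in the structures: the geometries are those of B3LYP-D3(BJ)/def2-SVP; a reaction energy is the difference between the minima at the two ends of the path. For this step the calculation gives a reaction energy of -7.5 kcal/mol at M06-2X/def2-TZVP and of -4.0 kcal/mol at ωB97M-V/def2-TZVP; the shift is +3.5 kcal/mol. In this class, with 127 steps counted, the median shift is +2.6 kcal/mol and eight of ten fall between +2.1 kcal/mol and +3.4 kcal/mol; this step, one of those counted, lies over that span. On a further step of the class, the reaction energy at ωB97M-V/def2-TZVP is estimated as the one at M06-2X/def2-TZVP plus 2.6 kcal/mol, with a margin of 0.8 kcal/mol, as far as that span reaches from the median; the margin tells how well the one level can stand in for the other in this class, not how accurate either is. This step by the rule: -7.5 kcal/mol plus 2.6 kcal/mol comes to -4.9 kcal/mol, against -4.0 kcal/mol at ωB97M-V/def2-TZVP, a gap of 0.9 kcal/mol, outside the margin.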